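`[H]/[N:2]=[C:3](/O)[C:7](C)=C=C`

Student: How high does the barrier come out when the allenyl carbon C7 moves from C3 to N2 in `[H]/N=C(/O)C(C)=C=C`, and what does the transition state look like?

Tutor: Let us begin where a forecaster began who saw only the drawn structures. Its first thought concerned the product. The forecaster reasoned that a carbon left with only oxygen and nitrogen as neighbours would be a costly thing to make. It expected the step to cost energy overall, and from that it expected a transition state standing late on the path. The forecaster pictured the migrating carbon bridging the other two atoms, and it thought that the allene and the methyl group would ease the passage somewhat. It also reasoned that the nitrogen lone pair would not be set up to take the incoming group. The forecaster concluded that the barrier should be very high. For the geometry it expected the breaking bond to be stretched beyond an ordinary single bond, while the forming bond should already be fairly short.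

Now read the structures yourself. The reactant is `[H]/[N:2]=[C:3](/O)[C:7](C)=C=C` and the product is `[H]/[O+]=[C-:3]\[NH:2][C:7](C)=C=C`. In the reactant C3 carries the hydroxyl group, the doubly bonded N2 and C7. C7 bears a methyl group and starts the allene. Then C7-N2 forms and C3-C7 breaks. C3, N2 and C7 are the reacting atoms, so the transition state holds a ring of three atoms.

What does the geometry of that ring look like? For the new bond the optimised saddle point has C7-N2 measuring 1.66 Å at the transition state, on the way to C7-N2 measuring 1.42 Å at the product end of the path. The blind forecast of 1.75 Å for C7-N2 at the transition state is 0.09 Å longer than the calculated value and counts as a hit. The old bond starts with C3-C7 measuring 1.49 Å at the reactant end of the path, and at the saddle point the calculation finds C3-C7 measuring 1.61 Å at the transition state. On this second distance, the forecast of 1.98 Å for C3-C7 is 0.37 Å longer than the calculated value.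

How far has each bond come? A word on definitions is needed here: the bond orders are of Wiberg's kind, in the IAO basis and the charges are IAO charges, at B3LYP-D3(BJ)/def2-SVP. By that count C7-N2 has made 62% of its change in bond order at the transition state, and C3-C7 has made 32% of its change in bond order. The mean is the next thing to ask for: on average the two forming and breaking bonds stand at 47% of their change in bond order. As to where the saddle point stands on the path, the blind forecast that the transition state would be late does not hold: this is a central transition state.

That leaves the energy, your actual question. The convention comes before any value: energies are given in electronic energy at ωB97M-V/def2-TZVP//B3LYP-D3(BJ)/def2-SVP in the gas phase, unless something else is named, and a barrier is counted from the minimum at the reactant end of the path. From end to end the step shows a 40.8 kcal/mol reaction energy in electronic energy between the minima at the two ends of the path at ωB97M-V/def2-TZVP//B3LYP-D3(BJ)/def2-SVP in the gas phase. The climb to the three-atom ring comes out as an 87.8 kcal/mol barrier in electronic energy above the minimum at the reactant end of the path at ωB97M-V/def2-TZVP//B3LYP-D3(BJ)/def2-SVP in the gas phase. Set against this number, the blind forecast of 65.0 kcal/mol for the barrier in electronic energy above the minimum at the reactant end of the path at ωB97M-V/def2-TZVP//B3LYP-D3(BJ)/def2-SVP in the gas phase lies 22.8 kcal/mol under the calculated value.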